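Here is today's step, so read it with me before we say anything about it: `C[CH:4]([C:6](=O)O)[CH2:7][O:8]C=O>>C[CH:4]=[CH2:7].O=C[O:8][C:6](=O)O`.

The forecaster pictured one concerted move around a ring of four centers, C4, C6, O8 and C7. Now check the drawing for yourself. C4 bears the methyl group and the carboxyl group, C7 bears O8, and O8 bears the formyl group. So C6-O8 forms, C4-C6 breaks, C7-O8 breaks, and C4-C7 rises to a double bond.

How high should you place the climb? The forecaster reasoned that no proton would move, and it expected no easier route through a larger ring. It argued that the small ring would force poor orbital overlap. It also reasoned that the new bond to O8 could not be established until C4-C6 was on its way out. The substituents were expected to help only in a limited way. The forecaster thought the carboxyl group would make C6 electrophilic enough for O8 to begin bonding. It judged that the formyl group would make O8 a reasonable leaving oxygen from C7. It still assumed that O8 would be a weak nucleophile. The forecaster concluded that the step would be very costly.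

What about the breaking bonds? The forecaster reasoned that C4-C6 would be the weakest link once C6 was pulled toward O8, and it expected that bond to be the most stretched. It judged that the polar C7-O8 bond would be less stretched, partly held by the forming alkene. And the look of the transition state? The forecaster expected both breaking bonds to be roughly equally far along, and it expected a central transition state.

Now you can open the calculation. Let us fix the terms for every energy you are about to meet: unless something else is named, an energy here is an electronic energy at ωB97M-V/def2-TZVP on geometries from B3LYP-D3(BJ)/def2-SVP in the gas phase, and a barrier is counted from the minimum at the reactant end of the path.

So how high is the climb? The calculation arrives at a 76.1 kcal/mol barrier in electronic energy above the minimum at the reactant end of the path at ωB97M-V/def2-TZVP//B3LYP-D3(BJ)/def2-SVP in the gas phase. The blind forecast of 58.0 kcal/mol for the barrier in electronic energy above the minimum at the reactant end of the path at ωB97M-V/def2-TZVP//B3LYP-D3(BJ)/def2-SVP in the gas phase lies 18.1 kcal/mol under the calculated value.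

And where does the path end? The step comes with a reaction energy of 19.7 kcal/mol in electronic energy between the minima at the two ends of the path at ωB97M-V/def2-TZVP//B3LYP-D3(BJ)/def2-SVP in the gas phase.

Turn to the geometry, beginning with the carbon-carbon bond that breaks. For C4-C6 the optimised structures have a C4-C6 distance of 1.52 Å at the reactant end of the path and a C4-C6 distance of 1.84 Å at the transition state. The forecast of 2.20 Å for C4-C6 is 0.36 Å longer than the calculated value.

Look next at the carbon-oxygen bond that breaks. Here the computed path has a C7-O8 distance of 1.44 Å at the reactant end of the path and a C7-O8 distance of 2.08 Å at the transition state. On this distance, the forecast of 2.00 Å for C7-O8 is 0.08 Å shorter than the calculated value and counts as a hit. But the guess that C4-C6 would be the most stretched bond does not hold: C7-O8 is stretched more.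

What of the new bond? The calculation has a C6-O8 distance of 1.66 Å and a C6-O8 distance of 1.36 Å at the product end of the path.

You need a scale for the electrons now: the charges are IAO charges and the bond orders are of Wiberg's kind, in the IAO basis, at B3LYP-D3(BJ)/def2-SVP.

How far has each bond come? You find a bond order of 0.55 for C6-O8 at the transition state, a bond order of 0.52 for C4-C6 and a bond order of 0.27 for C7-O8. The carbon-carbon bond of the alkene shows a bond order of 1.35 for C4-C7. Compare the two breaking bonds: the bond order of C4-C6 at the transition state, 0.52, is larger than that of C7-O8, 0.27.

Where does the charge sit? Take the carbon that changes partners, with a charge of 0.52 e on C6 at the reactant end of the path and a charge of 0.60 e on C6 at the transition state. The oxygen it meets has a charge of -0.34 e on O8 at the reactant end of the path and a charge of -0.39 e on O8 at the transition state.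

Now put the bonds on a common footing. C6-O8 stands at 55% of its change in bond order, C4-C6 stands at 45% of its change in bond order, and C7-O8 stands at 70% of its change in bond order. Set them side by side and you read this: C7-O8 is further along than C6-O8 at the transition state, and at the transition state, C7-O8 is further along than C4-C6. So the two breaking bonds differ more in their progress than the forecaster expected.

How does the path run as a whole? Along the path the bonds change in one stage, and on average the three forming and breaking bonds stand at 57% of their change in bond order at the transition state. The blind forecast that the transition state would be central holds: the saddle point is central.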